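Notes to self on the boat path of this rearrangement, `c1ccc(O[C:6]([O:8][CH2:1][CH:5]=[CH2:9])=[CH2:4])cc1>>c1ccc(O[C:6](=[O:8])[CH2:4][CH2:9][CH:5]=[CH2:1])cc1`. Start with what the drawing shows. In the reactant `c1ccc(O[C:6]([O:8][CH2:1][CH:5]=[CH2:9])=[CH2:4])cc1`, C6 carries three things: the phenoxy oxygen, the allyl oxygen O8, and the terminal methylene C4 through a double bond. O8 is joined to the methylene C1, C1 to C5, and C5 is double-bonded to the terminal methylene C9. Counting C4, C6, O8, C1, C5, C9 gives six atoms in a chain, and the two chain ends are both methylene carbons.

In the product `c1ccc(O[C:6](=[O:8])[CH2:4][CH2:9][CH:5]=[CH2:1])cc1`, the C4-C9 bond forms and the O8-C1 bond breaks. C6-O8 rises to a double bond, the carbonyl of a phenyl ester. C1-C5 rises to a double bond as well. C4-C6 drops to a single bond, and C5-C9 drops to a single bond. The reacting atoms form a ring of six atoms at the transition state, in the boat shape.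

What would one expect from the structures alone? The forecaster reasoned that a shift of this kind through one cyclic transition state would run without an intermediate. The forecaster judged the ester product to be much more stable than the reactant, so it expected the transition state to come early. The forecaster argued that the oxygen substituent on C6 would stabilise positive character there as the carbon-oxygen bond lengthens, so it expected the cleavage of O8-C1 to come ahead of the making of C4-C9. For the height, the forecaster thought that the phenoxy group and the growing carbonyl would ease the step, but it expected the boat arrangement to cost extra over a chair.

Conventions for everything below: what follows is electronic energy at B3LYP-D3(BJ)/def2-SVP in the gas phase wherever nothing else is named, with each barrier counted from the minimum at the reactant end of the path. Also, by bond order is meant the Wiberg bond order in the IAO basis, by charge the IAO charge.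

Now along the path, watching the two chain ends C4 and C9 and the allyl carbon-oxygen link. Near the start, at 3% of the stretch of the path in which the bonds change the electronic energy at B3LYP-D3(BJ)/def2-SVP in the gas phase is 9.5 kcal/mol above the minimum at the reactant end of the path, with C4-C9 at 2.91 Å (bond order 0.02), O8-C1 at 1.49 Å (0.85). Next thing to check is the same pair of bonds around the middle of the stretch: at 51% of that stretch the energy is 18.2 kcal/mol, with C4-C9 at 2.40 Å (bond order 0.41), O8-C1 at 2.07 Å (0.26).

Where does the top sit between these? In the calculation the transition state lies at 38% of the stretch of the path in which the bonds change. About that location: the blind forecast that the transition state would be early holds: judged by how far the bond changes have come, the transition state is early.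

Which of the two bonds is the one to watch at the top? Here O8-C1 is further along than C4-C9 at the transition state. The midpoints of the two changes are worth noting: O8-C1 reaches half of its change at 36% of the stretch of the path in which the bonds change, while C4-C9 reaches half of its change at 57% of that stretch. Turning to the sequence, the blind forecast that O8-C1 would change before C4-C9 along the path holds: along the path C4-C9 lags behind O8-C1. The forecast that the path would run in one stage holds: along the path the bonds change in one stage.

How high is the top? The path itself has a 20.3 kcal/mol barrier in electronic energy above the minimum at the reactant end of the path at B3LYP-D3(BJ)/def2-SVP in the gas phase. A single point on the same geometry yields a 26.1 kcal/mol barrier in electronic energy above the minimum at the reactant end of the path at ωB97M-V/def2-TZVP//B3LYP-D3(BJ)/def2-SVP in the gas phase. As for the height, the blind forecast of 28.0 kcal/mol for the barrier in electronic energy above the minimum at the reactant end of the path at B3LYP-D3(BJ)/def2-SVP in the gas phase was 7.7 kcal/mol too high.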